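`Cl[C:5]#[N+:2][O-:3].CO/[CH:4]=[CH:9]/[N+](=O)[O-]`

Five atoms make the ring in which the bonds change: C5, N2 and O3 from one molecule, C4 and C9 from the other. The whole reaction, with labels on the reacting atoms: `Cl[C:5]#[N+:2][O-:3].CO/[CH:4]=[CH:9]/[N+](=O)[O-]>>CO[C@H:4]1[C:5](Cl)=[N:2][O:3][C@@H:9]1[N+](=O)[O-]`.

The three-atom partner is `Cl[C:5]#[N+:2][O-:3]`. Chlorine is on C5, C5 is triple-bonded to N2, and N2 is singly bonded to O3. N2 carries the formal plus charge and O3 the formal minus. Chlorine is the only substituent on this molecule, and O3 is its bare end.

The two-carbon partner is `CO/[CH:4]=[CH:9]/[N+](=O)[O-]`, drawn as the (E) isomer. C4 and C9 are joined by the double bond, and each carries one hydrogen. C4 bears a methoxy group through its oxygen; C9 bears a nitro group through its nitrogen. The two substituents stand on different alkene carbons, on opposite sides of the double bond.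

Two bonds form and none breaks outright. C5-C4 forms at one end of the three-atom unit and O3-C9 forms at the other, bridging the two alkene carbons. In the same step, C5-N2 drops from a triple to a double bond and C4-C9 drops to a single bond. The formal charges on N2 and O3 are gone in the drawn product.

The product is `CO[C@H:4]1[C:5](Cl)=[N:2][O:3][C@@H:9]1[N+](=O)[O-]`, a five-membered ring running C4, C5, N2, O3, C9 and back to C4. Chlorine stays on C5, which is now a ring carbon. The methoxy group stays on C4, which keeps its hydrogen and sits between C5 and C9. The nitro group stays on C9, which also keeps its hydrogen and is now bonded to the ring oxygen. C4 and C9 are the two stereocentres of the ring.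

As drawn, this reaction is a 1,3-dipolar cycloaddition of a nitrile oxide to an alkene; a card of that class is counted over 40 such reactions that we have computed ourselves, each with a path that joins its two ends; all of them pair a nitrile oxide with an (E)-1,2-disubstituted alkene, come from parent structures in which the group on the nitrile oxide's carbon and the (E) group on the beta carbon of the nitroalkene are varied, and have 10 to 12 non-hydrogen atoms in all. At ωB97M-V/def2-TZVP//B3LYP-D3(BJ)/def2-SVP in the gas phase, all energies are electronic; a barrier counts from the separated molecules. From 8.7 kcal/mol to 15.9 kcal/mol run the middle eight tenths of the card's barriers; the median of all is 12.3 kcal/mol. With each member left out in turn, the median of the others misses its barrier by 3.2 kcal/mol on the mean and comes within two kcal/mol for 22% of them. Left out in its turn, this reaction is given 11.7 kcal/mol. Calculated, the barrier is 13.7 kcal/mol. This barrier lies inside the span in which eight of ten of the card's barriers lie. The estimate is 2.0 kcal/mol too low; this miss is smaller than the card's mean error, 3.2 kcal/mol. At the saddle point, for C5-C4 the card's middle eight tenths run from 2.09 Å to 2.25 Å, the card's estimate is 2.19 Å, the calculated length 2.12 Å; for O3-C9 the card's middle eight tenths run from 2.24 Å to 2.38 Å, the card's estimate is 2.31 Å, the calculated length 2.31 Å. By how far its bonds have changed, this is an early transition state.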